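Read the groups on the reacting atoms straight off this step as drawn: `[H]/N=[C:3](/C)[N:5](N)[CH:8]=[C:1](C)C>>[H]/N=[C:3](/C)[C:1](C)(C)/[CH:8]=[N:5]/N`. Steps of two public data sets, computed anew, with the same pattern of forming, breaking and order-changing bonds between the same elements make up its class.

What do you have on the left? Start at C3. This carbon carries a methyl group, a double bond to an imine nitrogen with one hydrogen on it, and a single bond to N5. And what sits on N5? It has three single bonds: one to C3, one to C8 and one to an amino group. Next along the chain comes C8, which bears one hydrogen and a double bond to C1. C1 itself carries two methyl groups, and these complete its substituents. You are looking at a single open chain of reacting atoms, C3, N5, C8 and C1, and neither molecule as drawn contains a ring.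

Which bonds change? Four of them, all among these atoms. C3-C1 forms. N5-C3 breaks. N5-C8 rises to a double bond. C1-C8 drops to a single bond. At the saddle point, the reacting atoms form a ring of four atoms.

And what is new in the product? C1 now bears four carbons: C3, C8 and its two methyl groups. N5 now bears only C8 and the amino group. What stays in place? C3 keeps its methyl group and its imine nitrogen, and C8 keeps its hydrogen. No hydrogen changes its atom anywhere in this step.

Geometries from B3LYP-D3(BJ)/def2-SVP; on them electronic energies in the gas phase, barriers from the minimum at the reactant end of the path. 71.2 kcal/mol at M06-2X/def2-TZVP, 69.9 kcal/mol at ωB97M-V/def2-TZVP: this step's barrier moves by -1.3 kcal/mol between the two. Among the 196 steps of its class computed alike the median move is -1.6 kcal/mol; between -2.2 kcal/mol and 0.0 kcal/mol lie eight of ten: this step lies inside that span. For a next step of this class computed alike: add the class's median to the barrier at M06-2X/def2-TZVP and allow for 1.6 kcal/mol: in eight of ten or more of these steps the sum lay that near the barrier at ωB97M-V/def2-TZVP. On this step itself 71.2 kcal/mol with the median added gives 69.6 kcal/mol, 0.3 kcal/mol from the 69.9 kcal/mol at ωB97M-V/def2-TZVP: within that allowance; with nothing added the two barriers lie 1.3 kcal/mol apart; this step is one of the 196 steps counted.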